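`C/[CH:1]=[CH:8]/[O:3][B:6](C)C.C[CH:5]=[O:4]`

The ring of atoms in which the bonds change has six members, C1, C8, O3, B6, O4 and C5, and it draws its atoms from both molecules of the reaction as drawn: `C/[CH:1]=[CH:8]/[O:3][B:6](C)C.C[CH:5]=[O:4]>>C[C@H:1]([CH:8]=[O:3])[C@@H:5](C)[O:4][B:6](C)C`. As drawn, from left to right, this step is an aldol addition of a boron enolate to an aldehyde over a ring of six in which boron passes from the enolate's oxygen to the aldehyde's. The left side holds two molecules. The boron enolate `C/[CH:1]=[CH:8]/[O:3][B:6](C)C` has a carbon-carbon double bond between C1 and C8, with O3 on C8 and B6 on O3. Two methyl groups stand on B6, and one methyl group stands on C1, trans to O3 across the double bond as drawn. The aldehyde `C[CH:5]=[O:4]` has a double bond between C5 and O4, and C5 bears a methyl group and a hydrogen. The right side holds one molecule, the product `C[B:6](C)[O:4][C@H:5](C)[C@H:1](C)[CH:8]=[O:3]`, an aldehyde at C8 with a boron-bound oxygen on C5. Two bonds form: C1-C5 joins the two carbon frameworks, and B6-O4 is the new bond to boron. One bond breaks: O3-B6 is lost. In the drawing, C8-O3 rises to a double bond, C1-C8 drops to a single bond, and O4-C5 drops to a single bond. C1 and C5 are stereocentres in the product, each drawn with a defined configuration, and each bears a methyl group and a hydrogen. A reaction energy here is the product side's energy less the reactant side's, taken between the separate, relaxed molecules of the two sides; energies, geometries and harmonic frequencies alike come from B3LYP-D3(BJ)/def2-SVP, gas phase; throughout this class two molecules become one; for the free energies every species is an ideal gas at 1 atm and 298.15 K; the entropy term is minus the temperature times the change of entropy, product side less reactant side, a plus sign for entropy lost. In electronic energy the reaction energy is -25.1 kcal/mol, in free energy -9.3 kcal/mol: this step's correction comes to +15.8 kcal/mol. Two molecules end as one, so free motion has turned into vibration: the entropy term alone comes to +12.9 kcal/mol; the remaining +2.9 kcal/mol of the correction comes from zero-point energy and thermal enthalpy. Class aside, over 30,148 computed steps in which two molecules become one, none larger than 28 non-hydrogen atoms, the median of the corrections is +18.1 kcal/mol and four in five fall between +16.0 kcal/mol and +19.8 kcal/mol; where no class is known, the rule by the count of molecules serves: add 18.1 kcal/mol to the electronic reaction energy and keep a margin of 2.1 kcal/mol. That count is mostly of cycloadditions, though, and a whole class of any kind can lie outside its margin, often at about 15 kcal/mol. In this one class 70 steps are counted: median correction +16.3 kcal/mol, four fifths of them between +15.0 kcal/mol and +16.9 kcal/mol; this step lies inside that range. Knowing the class sharpens the estimate: add 16.3 kcal/mol to the electronic reaction energy of a further step to reach the one in free energy, margin 1.3 kcal/mol (how far that range reaches from its median: at least four in five of the counted steps stay within that margin); a margin here is on the correction alone, not on the reaction energy's own accuracy. The rule by the count of molecules, worked on this step, gives -7.0 kcal/mol where the calculation has -9.3 kcal/mol: 2.3 kcal/mol apart, outside that rule's margin of 2.1 kcal/mol. The class's rule on this step: -25.1 kcal/mol plus 16.3 kcal/mol gives -8.8 kcal/mol, which lies 0.5 kcal/mol from the computed -9.3 kcal/mol, inside the class's margin of 1.3 kcal/mol; the nearer estimate is the class's.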